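Question: for the transfer of two hydrogen atoms in `C[C:9](C)=[CH2:7].[H]/N=N/[CH2:6][CH3:2]>>[H]/N=N/[CH:6]=[CH2:2].C[CH:9](C)[CH3:7]`, how high is the barrier, how long are C9-H6 and H6-C6 at the saddle point, and where between the two sides does the saddle point stand?

The forecaster could see the drawn structures, the list of changing bonds, the method and the medium. It could see no energy, no length and no bond order from the calculation.

What the structures show is this. The reactants are the alkene `[CH2:7]=[C:9](C)C` and the diazene `[H]/N=N/[CH2:6][CH3:2]`. In the diazene, C6 carries H6 and sits next to the nitrogen-nitrogen double bond, and its neighbour C2 carries H2. In the alkene, C9 bears two methyl groups and is doubly bonded to C7. Between reactants and products, H6-C6 breaks and H2-C2 breaks, while C9-H6 forms and C7-H2 forms. C6-C2 rises to a double bond, and C9-C7 drops to a single bond. The products are `[H]/N=N/[CH:6]=[CH2:2]` and `C[CH:9](C)[CH3:7]`. The six reacting atoms C9, H6, C6, C2, H2 and C7 form a ring at the saddle point.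

From this the forecaster reasoned that breaking two carbon-hydrogen bonds in one step would be costly, since it saw nothing charged or strongly polarised to help. It thought that the two methyl groups on C9 would not bring the barrier down. It argued that the azo group next to C6 should weaken H6-C6 somewhat, and that the new double bond's conjugation with the azo group should leave the two sides close in energy. It expected a high barrier all the same. The forecaster inferred that a step with so little energy change should have a central transition state, with H6 shared between C6 and C9. It guessed a stretched length for the forming C9-H6, and it expected a somewhat smaller one for the breaking H6-C6.

Now the calculation, geometry before energy. The ring at the saddle point shows lengths of 1.28 Å for C9-H6 and 1.48 Å for C7-H2 and 1.47 Å for H6-C6 and 1.28 Å for H2-C2 at the transition state. Within the pair of forming bonds, C7-H2 at the transition state, 1.48 Å, is longer than C9-H6, 1.28 Å. Within the pair of breaking bonds, H2-C2 at the transition state, 1.28 Å, is shorter than H6-C6, 1.47 Å.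

For the electronic side of the same picture, the charges are IAO charges and the bond orders are of Wiberg's kind, in the IAO basis, at B3LYP-D3(BJ)/def2-SVP on the data set's geometries. On how far the bonds to H6 have changed: C9-H6 has made 58% of its change in bond order at the transition state, and H6-C6 has made 60% of its change in bond order. On the bonds to H2: C7-H2 has made 39% of its change in bond order, and H2-C2 has made 40% of its change in bond order. Over the four, on average the four forming and breaking bonds stand at 49% of their change in bond order. The calculation also gives a synchronicity of 0.87 at the transition state. The two carbon-carbon bonds of the ring show a bond order of 1.26 for C6-C2 at the transition state and a bond order of 1.30 for C9-C7.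

The energies need a convention: energies are given in electronic energy at B3LYP-D3/TZVP in the gas phase, unless something else is named, and a barrier is counted from the separate reactants, each as the data set optimised it on its own. The RGD1 data set gives the energies, at B3LYP-D3/TZVP; ours, on the set's geometries, are the bond orders and charges, at B3LYP-D3(BJ)/def2-SVP; the set assigned the saddle point to this reaction with a trained classifier, and it reports no path followed from it at a DFT level. The calculation gives a 40.9 kcal/mol barrier in electronic energy at B3LYP-D3/TZVP in the gas phase (above the separate reactants, each as the data set optimised it on its own). Between the two sides it gives a reaction energy in electronic energy at B3LYP-D3/TZVP in the gas phase (between the molecules of the two sides, each as the data set optimised it on its own) that comes to 0.4 kcal/mol. For the back reaction it gives a reverse barrier of 40.5 kcal/mol in electronic energy at B3LYP-D3/TZVP in the gas phase (above the separate products, each as the data set optimised it on its own).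

The verdicts, item by item. On the barrier: the blind forecast of 55.0 kcal/mol for the barrier in electronic energy at B3LYP-D3/TZVP in the gas phase (above the separate reactants, each as the data set optimised it on its own) came out 14.1 kcal/mol too high. On the forming bond to H6: the blind forecast of 1.48 Å for C9-H6 at the transition state came out 0.20 Å too long. On the breaking bond to H6: the forecast of 1.36 Å for H6-C6 came out 0.11 Å too short, which counts as a hit. On the position of the saddle point: the blind forecast that the transition state would be central holds: this is a central transition state. A second calculation, at the more reliable ωB97M-V/def2-TZVP//B3LYP-D3(BJ)/def2-SVP and with each molecule at its lowest located minimum, gives this step a forward barrier of 51.1 kcal/mol.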